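The ring in which the bonds change holds five reacting atoms at the saddle point of this step: `Br[C:2]#[N+:1][O-:8].C[C:4](C)=[CH:9]c1cccc(F)c1>>C[C:4]1(C)[C:2](Br)=[N:1][O:8][C@H:9]1c1cccc(F)c1`. Going round it, they are C2, N1, O8, C9 and C4. As drawn, from left to right, this step is a 1,3-dipolar cycloaddition of a nitrile oxide to an alkene.

Which bonds does the drawing ask for? In the left-hand molecule, bromine is attached to C2, C2 is triply bonded to N1, and N1 carries O8. The formal charges are positive on N1 and negative on O8. In the alkene, C4 bears two methyl groups and is doubly bonded to C9, which bears a phenyl ring with fluorine in the meta position. Two bonds form, C2-C4 and O8-C9, and C4-C9 drops to a single bond. C2-N1 stands as a double bond in the product, with bromine still on C2.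

At which level was this saddle point found? The saddle point and the minima on both sides were optimised at B3LYP-D3(BJ)/def2-SVP, and every other level here is a single point on those geometries. What happens to the barrier on leaving that level, how high does it stand at each level, and what reaction energy comes with each? Here the level is B3LYP-D3(BJ)/def2-SVP in the gas phase, energies are told in electronic energy and a barrier is measured from the separated molecules, save where something else is named.

Start with the shifts, and with the levels that keep the functional of the geometry's level. One of them has another basis set and leaves out the dispersion term. Going from B3LYP-D3(BJ)/def2-SVP to B3LYP/6-31G(d)//B3LYP-D3(BJ)/def2-SVP, in electronic energy in the gas phase, raises the barrier, counted from the separated molecules, by 7.1 kcal/mol. The other keeps the basis set too. At B3LYP-D3(BJ)/def2-SVP, in electronic energy, the D3(BJ) dispersion term lowers the barrier, counted from the separated molecules, by 9.5 kcal/mol. At the next level, functional and basis set both differ. Going from B3LYP-D3(BJ)/def2-SVP to M06-2X/def2-TZVP//B3LYP-D3(BJ)/def2-SVP, in electronic energy in the gas phase, raises the barrier, counted from the separated molecules, by 9.4 kcal/mol. Then comes a level that keeps the basis set and the dispersion term and changes the functional. Going from B3LYP-D3(BJ)/def2-SVP to PBE0-D3(BJ)/def2-SVP//B3LYP-D3(BJ)/def2-SVP, in electronic energy in the gas phase, raises the barrier, counted from the separated molecules, by 1.4 kcal/mol. At the final level, functional and basis set differ once more. Going from B3LYP-D3(BJ)/def2-SVP to ωB97M-V/def2-TZVP//B3LYP-D3(BJ)/def2-SVP, in electronic energy in the gas phase, raises the barrier, counted from the separated molecules, by 6.0 kcal/mol.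

How high, then, is the barrier itself? Level after level on the same structures (the saddle point and the minima on both sides, from B3LYP-D3(BJ)/def2-SVP), the barrier in electronic energy above the separated molecules in the gas phase reads 6.8 kcal/mol at B3LYP-D3(BJ)/def2-SVP, 13.9 kcal/mol at B3LYP/6-31G(d), 16.3 kcal/mol at B3LYP/def2-SVP, 16.2 kcal/mol at M06-2X/def2-TZVP, 8.2 kcal/mol at PBE0-D3(BJ)/def2-SVP and 12.8 kcal/mol at ωB97M-V/def2-TZVP.

What reaction energy belongs to each level, in the same sequence? For the geometry's own level the calculation gives a reaction energy of -49.7 kcal/mol between the separate, relaxed molecules of the two sides, in electronic energy at B3LYP-D3(BJ)/def2-SVP in the gas phase. The next two levels bring a reaction energy of -45.5 kcal/mol between the separate, relaxed molecules of the two sides, in electronic energy at B3LYP/6-31G(d)//B3LYP-D3(BJ)/def2-SVP in the gas phase and a reaction energy of -40.3 kcal/mol between the separate, relaxed molecules of the two sides, in electronic energy at B3LYP/def2-SVP//B3LYP-D3(BJ)/def2-SVP in the gas phase. Then stand a reaction energy of -53.4 kcal/mol between the separate, relaxed molecules of the two sides, in electronic energy at M06-2X/def2-TZVP//B3LYP-D3(BJ)/def2-SVP in the gas phase and a reaction energy of -55.7 kcal/mol between the separate, relaxed molecules of the two sides, in electronic energy at PBE0-D3(BJ)/def2-SVP//B3LYP-D3(BJ)/def2-SVP in the gas phase. The sequence closes with a reaction energy of -58.1 kcal/mol between the separate, relaxed molecules of the two sides, in electronic energy at ωB97M-V/def2-TZVP//B3LYP-D3(BJ)/def2-SVP in the gas phase.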